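Exam question: what is the barrier of this step, and what value does each kind of energy assign to one and the same saddle point?

In `CO[C:3]([CH:1]=[CH2:9])=[CH2:2]` the methoxy group sits on C3, which is double-bonded to the methylene end C2 and single-bonded to C1, and C1 carries a double bond to the methylene end C9. In `O=C1C=C(Br)C(=O)[CH:8]=[CH:4]1` a carbonyl group stands next to C4 and another next to C8, and the carbonyl carbon beside C8 is also joined to the ring carbon that bears the bromine. The product shows what must change. C9-C4 forms, C2-C8 forms, and these two new bonds close a ring. C1-C3 rises to a double bond. C9-C1 drops to a single bond, C3-C2 drops to a single bond, and C4-C8 drops to a single bond.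

As drawn, from left to right, this step is a Diels-Alder reaction.

At the saddle point the reacting atoms form a ring of six atoms, and the transition state is exo. How high does this saddle point stand, and which way does each correction to the electronic energy go?

Energies are given in electronic energy at ωB97M-V/def2-TZVP//B3LYP-D3(BJ)/def2-SVP in the gas phase, unless something else is named, and a barrier is counted from the separated molecules. On this footing the calculation assigns the step a barrier of 16.5 kcal/mol in electronic energy above the separated molecules at ωB97M-V/def2-TZVP//B3LYP-D3(BJ)/def2-SVP in the gas phase.

The zero-point energy is the next term to include. With it, the step has a barrier of 17.9 kcal/mol in electronic energy with zero-point energy above the separated molecules at ωB97M-V/def2-TZVP//B3LYP-D3(BJ)/def2-SVP in the gas phase.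

Enthalpy is the next kind of energy on the way. Here the step has a barrier of 17.3 kcal/mol in enthalpy above the separated molecules at ωB97M-V/def2-TZVP//B3LYP-D3(BJ)/def2-SVP in the gas phase.

Then comes the harmonic free energy, and with it the same saddle point stands at a barrier of 31.2 kcal/mol in free energy (harmonic, 1 atm) above the separated molecules at ωB97M-V/def2-TZVP//B3LYP-D3(BJ)/def2-SVP in the gas phase. For the correction alone, going from electronic energy to free energy (harmonic, 1 atm) at B3LYP-D3(BJ)/def2-SVP in the gas phase raises the barrier, counted from the separated molecules, by 14.8 kcal/mol.

The treatment of low modes after Grimme gives each vibration an entropy between that of a harmonic oscillator and that of a free rotor, nearer the rotor the softer the vibration, while zero-point energy and enthalpy stay harmonic. With this treatment the saddle point stands at a barrier of 32.1 kcal/mol in free energy (low modes after Grimme, 1 atm) above the separated molecules at ωB97M-V/def2-TZVP//B3LYP-D3(BJ)/def2-SVP in the gas phase. For the correction alone, going from electronic energy to free energy (low modes after Grimme, 1 atm) at B3LYP-D3(BJ)/def2-SVP in the gas phase raises the barrier, counted from the separated molecules, by 15.7 kcal/mol.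

The standard state remains to be changed. Taken at the molar standard state, the harmonic free energy gives the step a barrier of 29.4 kcal/mol in free energy (harmonic, 1 M) above the separated molecules at ωB97M-V/def2-TZVP//B3LYP-D3(BJ)/def2-SVP in the gas phase. Applied to the treatment after Grimme, the molar standard state gives the step a barrier of 30.3 kcal/mol in free energy (low modes after Grimme, 1 M) above the separated molecules at ωB97M-V/def2-TZVP//B3LYP-D3(BJ)/def2-SVP in the gas phase.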